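I begin with what the forecaster had in front of it. It had the structures, the bonds that change, the level and the medium. It had no energy, no length, no bond order and no charge from the calculation. I start from the same place and write the step down: `C1CC[S:2]C1.N#Cc1cccc([C:3](=[O:9])[O:5][OH:8])c1>>C1CC[S:2](=[O:8])C1.N#Cc1cccc([C:3]([OH:9])=[O:5])c1`

As drawn, from left to right, this step is an oxidation of a sulfide or thiophene at sulfur by a peracid.

Partner A is `C1CC[S:2]C1`, which bears S2, and partner B is `N#Cc1cccc([C:3](=[O:9])[O:5][OH:8])c1`, which bears C3, O5, H8, O8 and O9.

I read the drawing. Partner A is a saturated five-membered ring with one sulfur in it. In partner B, O8 carries H8 and is bonded to O5. O5 is bonded to C3, and C3 carries O9 as its carbonyl oxygen. S2-O8 forms and H8-O9 forms. O8-H8 breaks and O8-O5 breaks. On the carboxyl carbon, O5-C3 rises to a double bond and C3-O9 drops to a single bond.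

Now the forecaster's line of thought. The forecaster reasoned that the sulfur should act as a good nucleophile toward O8. It argued that the cyano group should make the departing fragment a better leaving group and should lower the barrier. It reasoned that a weak oxygen-oxygen bond traded for a strong sulfur-oxygen bond should release much energy. That release should push the transition state toward the reactant side. The forecaster expected S2-O8 to be still long at the transition state. It expected H8 to stay on O8 there, with the real transfer to O9 coming only past the barrier. The forecaster concluded that the transition state would be early. It guessed one figure for the barrier and one length for each of these two bonds.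

Now I turn to the calculation. What follows is electronic energy at ωB97M-V/def2-TZVP on geometries from B3LYP-D3(BJ)/def2-SVP in the gas phase wherever nothing else is named, with each barrier counted from the complex of the two partners. The calculation gives a 17.3 kcal/mol barrier in electronic energy above the complex of the two partners at ωB97M-V/def2-TZVP//B3LYP-D3(BJ)/def2-SVP in the gas phase. The blind forecast of 12.0 kcal/mol for the barrier in electronic energy above the complex of the two partners at ωB97M-V/def2-TZVP//B3LYP-D3(BJ)/def2-SVP in the gas phase lies 5.3 kcal/mol under the calculated value.

Next comes a -54.7 kcal/mol reaction energy in electronic energy between the minima at the two ends of the path at ωB97M-V/def2-TZVP//B3LYP-D3(BJ)/def2-SVP in the gas phase.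

What does each partner pay at the top of the climb? The electronic distortion energy of partner A at B3LYP-D3(BJ)/def2-SVP in the gas phase, 0.5 kcal/mol, is smaller than that of partner B, 21.6 kcal/mol. Against that stands an electronic interaction energy of -22.4 kcal/mol between the two distorted partners at the transition state at B3LYP-D3(BJ)/def2-SVP in the gas phase. Orbitals are the next thing to read. The gap from the HOMO of partner B to the LUMO of partner A at B3LYP-D3(BJ)/def2-SVP, 9.2 eV, is larger than the gap from the HOMO of partner A to the LUMO of partner B at B3LYP-D3(BJ)/def2-SVP, 3.2 eV.

I go to the geometry. The optimised structure has S2-O8 measuring 2.22 Å at the transition state. The forecast of 2.05 Å for S2-O8 is 0.17 Å shorter than the calculated value.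

Now the hydrogen on O8. The path begins with O8-H8 measuring 1.00 Å at the reactant end of the path, and next comes O8-H8 measuring 1.00 Å at the transition state. The forecast of 1.02 Å for O8-H8 is 0.02 Å longer than the calculated value and counts as a hit.

Two distances remain. The peroxide link runs from O8-O5 measuring 1.42 Å at the reactant end of the path to O8-O5 measuring 1.78 Å at the transition state. The hydrogen's new partner shows H8-O9 measuring 1.75 Å, and then H8-O9 measuring 1.02 Å at the product end of the path.

Lengths are one view. Electrons are the other. Bond orders are Wiberg bond orders in the IAO basis and charges are IAO charges, at B3LYP-D3(BJ)/def2-SVP. Partner A has given up 0.41 e of charge at the transition state, and partner B has taken up 0.41 e of charge at the transition state. I compare the sulfur across the barrier: S2 with a charge of 0.06 e at the reactant end of the path, then S2 with a charge of 0.32 e at the transition state. I do the same for the oxygen that leaves with the acid: O5 with a charge of -0.18 e at the reactant end of the path, then O5 with a charge of -0.33 e at the transition state.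

Now the bonds themselves. The two forming bonds show an S2-O8 bond order of 0.41 and an H8-O9 bond order of 0.11. The two breaking bonds show an O8-H8 bond order of 0.75 and an O8-O5 bond order of 0.55. Around the carboxyl carbon there is an O5-C3 bond order of 1.27 and a C3-O9 bond order of 1.60.

How do the changes run along the path? Along the path the bonds change in one stage. Along the path O8-H8 lags behind O8-O5. Along the path H8-O9 and O8-H8 change together.

How far has each bond come? S2-O8 has covered 33% of the way to its product bond order at the transition state. H8-O9 has covered 17% of the way to its product bond order. O8-H8 has covered 0% of the way to its product bond order. O8-O5 has covered 44% of the way to its product bond order. One figure remains. The four forming and breaking bonds have made 23% of their change in bond order on average. The blind forecast that the transition state would be early holds: the transition state is early.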